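Which bonds change in `C[Si](C)(C)C[C@H:6]1[C:8](C)=[CH:1][S:9]1>>C[Si](C)(C)C/[CH:6]=[C:8](\C)[CH:1]=[S:9]`, and what does the class of this step tell me about its reaction energy?

As drawn, from left to right, this step is a four-electron ring opening of a 2H-thiete.

S9-C6 breaks. No pair of atoms that stands apart in the reactant is joined in the product. S9-C1 rises to a double bond, C8-C6 rises to a double bond, and C1-C8 drops to a single bond.

The reactant is a four-membered ring of one sulfur and three carbons, with one carbon-carbon double bond in it. C6 is its stereocentre: it carries one hydrogen and a trimethylsilylmethyl group, whose methylene links C6 to the silicon. C8 carries a methyl group, and C1 carries one hydrogen.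

The product is an open chain, a thioaldehyde with S9 as its terminal sulfur and C1 as its thiocarbonyl carbon, and C1 is attached to the alkene carbon C8. The alkene is drawn with the trimethylsilylmethyl group on C6 and the methyl group on C8 on one side of C8-C6, and with C1 on the opposite side.

The comparison is of electronic energies in the gas phase; the geometries come from B3LYP-D3(BJ)/def2-SVP and stay the same at both levels; reaction energies are differences between the reactant and the product, each at its lowest located minimum. From M06-2X/def2-TZVP to ωB97M-V/def2-TZVP this step's reaction energy goes from -8.8 kcal/mol to -6.9 kcal/mol: a shift of +1.9 kcal/mol. Among the 106 steps counted for this class, shifts run from +0.6 kcal/mol to +2.1 kcal/mol in eight cases of ten, with a median of +1.4 kcal/mol; this step is among those counted and lies inside that span. With a further step of this class in hand, the class's rule gives that step's reaction energy at ωB97M-V/def2-TZVP as the one at M06-2X/def2-TZVP plus 1.4 kcal/mol, usually to within 0.8 kcal/mol (how far that span reaches from its median); the margin is on the shift between the two levels alone, not on how accurate either level is; 0.8 kcal/mol of margin on a median of 1.4 kcal/mol is more than half: what carries to a further step is the direction of the shift more than its size. For this step the rule yields -8.8 kcal/mol plus 1.4 kcal/mol, that is -7.4 kcal/mol; the value computed at ωB97M-V/def2-TZVP is -6.9 kcal/mol; the two values lie 0.5 kcal/mol apart, inside the margin; the rule aside, 1.9 kcal/mol separates the value at M06-2X/def2-TZVP from the value at ωB97M-V/def2-TZVP.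

How often such an estimate holds was counted on some computed cases of the class; for further cases it may hold less often.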